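Bonds to keep track of in `O[C@H]1C[C@@:3]2(N[CH2:2]2)[CH2:6]1>>O[C@H]1C[C:3](N[CH3:2])=[CH:6]1`: C2-H6 has to be made, C6-H6 and C3-C2 have to be broken. Sorted by what happens to the bonds, this step stands with steps that start from one molecule, from two public data sets, recomputed alike, in which likewise a carbon-hydrogen bond forms, a carbon-carbon bond breaks, a carbon-hydrogen bond breaks and a carbon-carbon single bond becomes a double bond. For the class it counts which bonds change and which of them share an atom, nothing else in the molecule; no member has more than 10 non-hydrogen atoms. The reactant, `O[C@H]1C[C@:3]2([CH2:2]N2)[CH2:6]1`, has two rings sharing C3: a four-membered carbocycle and a three-membered ring of C3, C2 and a nitrogen that carries one hydrogen. C3 has no hydrogen; its four bonds go to that nitrogen, to C2, to C6 and to the ring methylene on its other side. C2 is a methylene carbon bonded to the nitrogen. C6 is a ring methylene too, and H6 is one of its two hydrogens; its other ring neighbour is the carbon with the hydroxyl group. H6 passes from C6 to C2, and C3-C2 breaks, opening the three-membered ring. At the saddle point C2, C3, C6 and H6 form a ring of four atoms. C3-C6 rises to a double bond, and the product, `[CH3:2]N[C:3]1=[CH:6][C@@H](O)C1`, is a cyclobutene in which C3 bears the nitrogen, C6 bears one hydrogen, and C2 has become a methyl group on that nitrogen. Counted from the minimum at the reactant end of the path: electronic energies, gas phase, geometries from B3LYP-D3(BJ)/def2-SVP throughout. This step's barrier is 94.1 kcal/mol at B3LYP-D3(BJ)/def2-SVP and 96.8 kcal/mol at ωB97M-V/def2-TZVP: it moves by +2.7 kcal/mol. The 309 steps of its class computed alike show +2.7 kcal/mol in the median for that change, eight of ten between +0.1 kcal/mol and +5.4 kcal/mol: this step lies inside that span. The barrier at ωB97M-V/def2-TZVP of a next step computed alike is estimated by its barrier at B3LYP-D3(BJ)/def2-SVP with the class's median added, give or take 2.7 kcal/mol: of the steps counted, eight of ten or more bear that out. This step itself: 94.1 kcal/mol at B3LYP-D3(BJ)/def2-SVP against 96.8 kcal/mol at ωB97M-V/def2-TZVP, 2.7 kcal/mol apart; with the median added 96.8 kcal/mol, 0.0 kcal/mol apart: within the allowance. This step is one of the 309 steps counted.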